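Start with the ring, in the reaction `C[C:6](=[CH2:7])[O:4][CH2:9]/[CH:8]=[CH:3]/c1cccnc1>>C[C:6]([CH2:7][C@@H:3](c1cccnc1)[CH:8]=[CH2:9])=[O:4]`: at the saddle point the reacting atoms C7, C6, O4, C9, C8 and C3 form a ring of six atoms, and its shape is a boat.

Now walk through the reactant, `[CH2:7]=[C:6](C)[O:4][CH2:9]/[CH:8]=[CH:3]/c1cccnc1`, atom by atom. O4 is an ether oxygen with two carbons on it. One is C6, which carries a methyl group and a double bond to the methylene C7. The other is the methylene C9, joined to C8, and C8 is double-bonded to C3. C3 carries a hydrogen and the pyridine ring. Read as an open chain, this gives C7, C6, O4, C9, C8, C3, with O4 and C9 between two carbon-carbon double bonds. Note to self: C7 and C3, the chain ends, are the atoms to watch.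

Next the product, `[CH2:9]=[CH:8][C@@H:3]([CH2:7][C:6](C)=[O:4])c1cccnc1`. C6 is now a ketone carbon, with the methyl group still on it and O4 as its carbonyl oxygen. C7 is a methylene between C6 and C3. C3 is a stereocentre holding a hydrogen, the pyridine ring, C7 and C8, and C8 with C9 makes a terminal vinyl group.

Lay the two drawings side by side. C7-C3 forms, joining the chain ends, and O4-C9 breaks. C6-O4 rises to a double bond, and C9-C8 rises to a double bond as well. C7-C6 drops to a single bond, and C8-C3 drops to a single bond. Three curved arrows draw all of this. Keep the hydrogens straight: C7 and C9 are methylenes on both sides, and C8 and C3 each carry one hydrogen on both sides. The methyl group stays on C6 and the pyridine ring stays on C3.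

Each number in a solvent rests on single points at the gas-phase geometries, in electronic energy at B3LYP-D3(BJ)/def2-SVP, and is set against the gas phase; the barrier is counted from the minimum at the reactant end of the path; up to 0.5 kcal/mol counts as about the same.

The calculation gives this step a barrier of 28.5 kcal/mol in the gas phase.

In the conductor-like model acetonitrile lowers the barrier by 1.5 kcal/mol and toluene lowers it by 0.8 kcal/mol.

In SMD acetonitrile lowers the barrier by 0.7 kcal/mol and toluene lowers it by 0.2 kcal/mol: the second counts as about the same as in the gas phase.

For acetonitrile SMD leaves the barrier 0.8 kcal/mol above the conductor-like model's, the larger of the two gaps between the models.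

Charges are IAO charges.

The labelled atoms are the six of the chain as drawn, C7, C6, O4, C9, C8 and C3, and at them C7-C3 forms, O4-C9 breaks, C6-O4 and C9-C8 rise to double bonds, and C7-C6 and C8-C3 drop to single bonds.

At the transition state the labelled atoms bear 0.16 e more charge, signs aside, than at the reactant end of the path.

Take 100 steps computed alike whose labelled atoms bear over 0.10 e more charge, signs aside, at the transition state: acetonitrile in the conductor-like model lowers the barrier in 64 of them, leaves it about the same in 20 and raises it in 16; this step is among the 64 with the lower barrier; in SMD acetonitrile lowers this step's barrier.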